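`C[C:4](C)=[S+:8][O-:1].C[C:6]#[CH:5]>>C[C:4]1(C)[S:8][O:1][C:6](C)=[CH:5]1`

`C[C:4](C)=[S+:8][O-:1].FC(F)[C:6]#[CH:5]>>C[C:4]1(C)[S:8][O:1][C:6](C(F)F)=[CH:5]1`

Read from left to right, both reactions drawn here are of one class: each is a 1,3-dipolar cycloaddition of a sulfine (a thiocarbonyl oxide) to an alkyne.

The methyl member and the difluoromethyl member share the same sulfine. Its sulfur, S8, carries the oxygen O1 and is double-bonded to C4, and C4 bears two methyl groups. As drawn, S8 has a positive charge and O1 a negative one. The partner in each member is a terminal alkyne: C5 is the end carbon with its hydrogen, C6 is the inner carbon, and the two are joined by a triple bond. Two bonds form in both reactions, C4-C5 and O1-C6, and no bond breaks. C4-S8 drops to a single bond and C5-C6 drops to a double bond.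

The one group that is changed stands on C6: a methyl group in the methyl member, a difluoromethyl group in the difluoromethyl member. It sits directly on a reacting atom, the carbon that takes up the new bond to O1.

Each product is a neutral ring of five atoms, running C4, C5, C6, O1, S8. The ring holds one carbon-carbon double bond, and the two methyl groups remain on C4.

At 1.0 kcal/mol or less a gap counts as too close to call; the energies in both media rest on the geometries optimised in the gas phase; the barriers are told in electronic energy, all of them at B3LYP-D3(BJ)/def2-SVP; either member's barrier starts from the separated molecules.

In the gas phase, the methyl member has a barrier of 14.2 kcal/mol and the difluoromethyl member one of 11.6 kcal/mol: the difluoromethyl member has the lower one, by 2.6 kcal/mol.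

For the methyl member the barrier in a conductor-like polarizable continuum model of toluene is 16.1 kcal/mol, for the difluoromethyl member it is 13.1 kcal/mol: the difluoromethyl member has the lower one, by 3.0 kcal/mol.

The barriers move by +1.9 kcal/mol for the methyl member and by +1.5 kcal/mol for the difluoromethyl member between the gas phase and the conductor-like model of toluene; the gap, the difluoromethyl member's barrier less the methyl member's, goes from -2.6 kcal/mol to -3.0 kcal/mol: a move of 0.4 kcal/mol.

Across 562 counted pairs of 457 reactions in this class, a single barrier moves by a median of 1.6 kcal/mol, the gap of a pair by a median of 0.2 kcal/mol, signs left aside; eight of ten gaps keep within 0.5 kcal/mol; 276 of the pairs have a gap that is called in the gas phase: in the conductor-like model of toluene the order is kept in 243 of these, turned round in none and too close to call in 33; this pair is one of those counted.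

When a further pair of the class is taken up, the gap in the conductor-like model of toluene is estimated as the gap in the gas phase, plus or minus 0.5 kcal/mol in eight cases of ten; the barriers themselves move at least twice as far: 1.6 kcal/mol in the median against 0.2 kcal/mol; how true the continuum model is lies outside these numbers.

The gap of this pair moves by 0.4 kcal/mol, which lies within the 0.5 kcal/mol of eight in ten; the order of the two holds, with the difluoromethyl member the lower in the gas phase as in the conductor-like model of toluene.

How often such an estimate holds was counted on some computed cases of the class; for further cases it may hold less often.

A basis as small as def2-SVP describes oxidised sulfur poorly. B3LYP-D3(BJ)/def2-SVP puts the gas-phase barriers too low: on the same geometries ωB97M-V/def2-TZVP gives 23.6 kcal/mol for the methyl member and 21.0 kcal/mol for the difluoromethyl member.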